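`CC(=O)[C@@H]1C[N:8]([Si:7](C)(C)C)[C:3]1=[O:9]`

Two bonds at silicon, Si7-N8 and Si7-O9, are the ones at issue in `CC(=O)[C@@H]1C[N:8]([Si:7](C)(C)C)[C:3]1=[O:9]>>CC(=O)[C@@H]1C[N:8]=[C:3]1[O:9][Si:7](C)(C)C`. Si7-N8 breaks, Si7-O9 forms. The reactant is built on a four-membered ring of N8, C3, a methylene carbon and a methine carbon. N8 carries the trimethylsilyl group through Si7, and C3 carries O9 as a carbonyl oxygen, so N8, C3 and O9 make up a cyclic amide. The methine carbon stands between C3 and the methylene carbon, bears an acetyl group and is the stereocentre of the molecule, drawn with the same configuration on both sides of the arrow. The acetyl group appears unchanged in the product.

Reading the two structures atom by atom gives the bookkeeping of the step. Si7 keeps its three methyl groups and exchanges its fourth partner, N8, for O9. N8 and O9 are both bonded to C3, so the silicon passes between two atoms separated by one carbon. N8 gives up silicon and keeps its two ring bonds, and N8-C3 rises to a double bond. O9 takes up silicon, and C3-O9 drops to a single bond. C3 therefore remains bonded to N8, O9 and the methine carbon in both structures, and the double bond at C3 changes its partner. The four-membered ring is present on both sides of the arrow, with the same four atoms. No bond to hydrogen changes, and no atom carries a formal charge in either drawn structure. Reactant and product are isomers: nothing enters the step and nothing leaves it. How high is the saddle point between these two structures?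

Energies are electronic, at B3LYP-D3(BJ)/def2-SVP; the barrier is counted from the minimum at the reactant end of the path; each number in a solvent rests on single points at the gas-phase geometries and is set against the gas phase; 0.5 kcal/mol or less counts as about the same. The calculation assigns the migration of Si7 from N8 to O9 a barrier of 41.1 kcal/mol in the gas phase. The conductor-like model raises the barrier by 1.5 kcal/mol in acetonitrile and raises it by 0.8 kcal/mol in toluene. SMD raises the barrier by 1.0 kcal/mol in acetonitrile and raises it by 0.8 kcal/mol in toluene. The conductor-like model and SMD lie within 0.5 kcal/mol of each other in the barrier, for each solvent. Charges are IAO charges. The labelled atoms are the silicon Si7, the ring nitrogen N8, the ring carbon C3 and the oxygen O9; at them Si7-N8 breaks, Si7-O9 forms, N8-C3 rises to a double bond and C3-O9 drops to a single bond. Signs aside, the labelled atoms bear about as much charge at the transition state as at the reactant end of the path. In every 100 steps computed alike whose labelled atoms bear about as much charge, signs aside, at the transition state, acetonitrile in the conductor-like model lowers the barrier in 47, raises it in 18 and leaves it about the same in 35: this step belongs to the 18 with the higher barrier; in SMD acetonitrile raises this step's barrier.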